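The reactant `Brc1ccc([C@@H:9]2[CH2:2][CH:7]=[N:8]2)cc1` contains a four-membered ring with one nitrogen atom. Within that ring, C9 carries a bromophenyl group, with the bromine para to the ring, along with one hydrogen and the bonds to C2 and N8, and it is the one stereocentre of the molecule. C2 is a methylene carbon lying between C9 and C7. C7 carries one hydrogen and is double-bonded to N8, and N8 carries no hydrogen. The reaction as drawn leads to `Brc1ccc(/[CH:9]=[N:8]\[CH:7]=[CH2:2])cc1`, an open chain in which the atoms run C9, N8, C7, C2, with the bromophenyl group still on C9 and the methylene carbon C2 at the end of the chain. Read off the two drawings, C2-C9 breaks, C2-C7 rises to a double bond, N8-C9 rises to a double bond and C7-N8 drops to a single bond. The carbon-bromine bond and the aryl ring stand outside this list. The stereocentre at C9 is gone in the drawn product, where C9 carries one hydrogen, the bromophenyl group and a double bond to N8.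

The step drawn here, read from left to right, is a four-electron ring opening of a 1-azetine.

For the energies below, the level is B3LYP-D3(BJ)/def2-SVP in the gas phase and the energies are given in electronic energy, unless something else is named; a barrier is counted from the minimum at the reactant end of the path. For the bond data, the charges are IAO charges and the bond orders are of Wiberg's kind, in the IAO basis. What are the length and the order of C2-C9, the bond that breaks? In the calculation, at 1% of the stretch of the path in which the bonds change the electronic energy at B3LYP-D3(BJ)/def2-SVP in the gas phase is 10.3 kcal/mol above the minimum at the reactant end of the path, with C2-C9 at 1.75 Å (bond order 0.91). Where does the transition state lie on this path? The transition state lies at 41% of the stretch of the path in which the bonds change. How far have the bond changes come there? Judged by how far the bond changes have come, the transition state is central. How high does the saddle point stand? Computed on this path, the climb is a 34.5 kcal/mol barrier in electronic energy above the minimum at the reactant end of the path at B3LYP-D3(BJ)/def2-SVP in the gas phase, and beside it stands a 39.2 kcal/mol barrier in electronic energy above the minimum at the reactant end of the path at ωB97M-V/def2-TZVP//B3LYP-D3(BJ)/def2-SVP in the gas phase. Do the four bonds change together or one after the other? Along the path the bonds change in one stage. And the bond that breaks, at which point of the stretch has it come to the midpoint of its change? C2-C9 is half changed at 43% of the stretch of the path in which the bonds change. The atoms to look at next are C2 and C9, whose bond is the one that is lost. Along the computed path, at 78% of the stretch of the path in which the bonds change the electronic energy at B3LYP-D3(BJ)/def2-SVP in the gas phase is 15.4 kcal/mol above the minimum at the reactant end of the path, with C2-C9 at 2.50 Å (bond order 0.13). At 78% of that stretch the path is not yet at its end: the energy there lies 22.9 kcal/mol above the minimum at the product end of the path. The calculation gives a reaction energy of -7.5 kcal/mol in electronic energy between the minima at the two ends of the path at B3LYP-D3(BJ)/def2-SVP in the gas phase.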